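`O=[c:5]1[o:8][c:6](-c2ccc(-c3cccc(Cl)c3)s2)[n:2][s:1]1`

Let us start with what sits on the ring as drawn. We have a five-membered ring of S1, C5, O8, C6 and N2. C5 lies between S1 and O8 and carries the exocyclic carbonyl oxygen. C6 lies between O8 and N2 and carries a thiophene, and that thiophene bears a chlorophenyl group. We write the step on the board: `O=[c:5]1[o:8][c:6](-c2ccc(-c3cccc(Cl)c3)s2)[n:2][s:1]1>>O=[C:5]=[O:8].Clc1cccc(-c2ccc([C:6]#[N+:2][S-:1])s2)c1`. The step drawn here, read from left to right, is a loss of carbon dioxide from a 1,3,4-oxathiazol-2-one to a nitrile sulfide. Two ring bonds break, C6-O8 and S1-C5, and nothing new forms between the two fragments. In the drawn fragments C6-N2 is a triple bond and C5-O8 is a double bond.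

Before any numbers, let us retell what a forecaster made of these structures. The forecaster reasoned that with no new bond between the fragments the path should run in a single stage. From the structures one would expect S1-C5 to stretch first, since it should be the longer and weaker of the two ring bonds. The forecaster thought that sulfur should comfortably take up the negative charge of the nitrile sulfide. One would expect C6-O8 to break as the fragments separate. The forecaster argued that both fragments must rehybridize and that the driving force from forming carbon dioxide should temper the barrier. The forecaster pictured the transition state midway between the two ends.

Now we walk along the path. What follows is electronic energy at B3LYP-D3(BJ)/def2-SVP in the gas phase wherever nothing else is named, with each barrier counted from the minimum at the reactant end of the path. Charges are IAO charges and bond orders are Wiberg bond orders in the IAO basis.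

Where does the transition state lie? The transition state lies at 49% of the stretch of the path in which the bonds change. The blind forecast that the transition state would be central does not hold: the two breaking bonds have made 62% of their change in bond order at the transition state, on average: by that measure (under 40% early, over 60% late) it is late; where it lies on the way, in per cent of the stretch, is another measure.

Let us look at C6-O8 and S1-C5 in this region. At 50% of the stretch of the path in which the bonds change the electronic energy at B3LYP-D3(BJ)/def2-SVP in the gas phase is 34.0 kcal/mol above the minimum at the reactant end of the path, with C6-O8 at 2.05 Å (bond order 0.26), S1-C5 at 2.21 Å (0.51).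

Do these two ring bonds change together or one after the other? The blind forecast that S1-C5 would change before C6-O8 along the path does not hold: along the path C6-O8 changes before S1-C5. C6-O8 reaches half of its change at 33% of the stretch of the path in which the bonds change, and S1-C5 reaches half of its change at 49% of that stretch.

As for the shape of the path, the blind forecast that the path would run in one stage holds: the path has a single stage.

Next we turn to the height of the climb. For the climb we have a barrier in electronic energy above the minimum at the reactant end of the path at ωB97M-V/def2-TZVP//B3LYP-D3(BJ)/def2-SVP in the gas phase that comes to 42.3 kcal/mol. Beside it stands a barrier in electronic energy above the minimum at the reactant end of the path at B3LYP-D3(BJ)/def2-SVP in the gas phase that comes to 34.0 kcal/mol. The blind forecast of 32.0 kcal/mol for the barrier in electronic energy above the minimum at the reactant end of the path at B3LYP-D3(BJ)/def2-SVP in the gas phase was 2.0 kcal/mol too low, which counts as a hit.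

Then we look at S1-C5 and C6-O8 once more. At 97% of the stretch of the path in which the bonds change the electronic energy at B3LYP-D3(BJ)/def2-SVP in the gas phase is 19.8 kcal/mol above the minimum at the reactant end of the path, with C6-O8 at 2.46 Å (bond order 0.02), S1-C5 at 2.69 Å (0.11). At 97% of that stretch the path is not yet at its end: the energy there lies 12.1 kcal/mol above the minimum at the product end of the path. The step as drawn carries a 7.7 kcal/mol reaction energy in electronic energy between the minima at the two ends of the path at B3LYP-D3(BJ)/def2-SVP in the gas phase. B3LYP-D3(BJ)/def2-SVP puts this step's reaction energy too low: on the same geometries ωB97M-V/def2-TZVP gives +18.0 kcal/mol.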